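Two bonds have to be made in `CC(C)(C)[N+:5](=[CH2:1])[O-:4].FC[C:6]#[CH:9]>>CC(C)(C)[N:5]1[CH2:1][CH:9]=[C:6](CF)[O:4]1`: C1-C9 and O4-C6. Two bonds already present also change in the drawing: C1-N5 drops to a single bond, and C9-C6 goes from a triple bond on the left to a double bond on the right. No atom leaves either molecule.

In `[CH2:1]=[N+:5]([O-:4])C(C)(C)C`, N5 bears the positive charge and carries a tert-butyl group. It is joined to O4, which bears the negative charge, and by a double bond to the methylene carbon C1. In `[CH:9]#[C:6]CF`, C9 is the terminal carbon of the triple bond, with its hydrogen, and C6 at the other end carries the fluoromethyl group. The product `CC(C)(C)[N:5]1[CH2:1][CH:9]=[C:6](CF)[O:4]1` holds a ring of five atoms and no formal charges. Going round it from N5, one meets C1, C9, C6 and O4, and O4 is joined back to N5. The tert-butyl group stays on N5 and the fluoromethyl group stays on C6.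

The step drawn here, read from left to right, is a 1,3-dipolar cycloaddition of a nitrone to an alkyne.

The two pairs of atoms to watch along the path are C1 with C9, the two carbons of one new bond, and O4 with C6, the oxygen and the carbon of the other. The setting, unless another is named: electronic energy, B3LYP-D3(BJ)/def2-SVP, the gas phase, with a barrier measured from the complex of the two partners. By bond order is meant the Wiberg bond order in the IAO basis, by charge the IAO charge.

How far apart do C1 and C9 stand, and O4 and C6, at a point on the climb, and what energy has the path reached there?

24% into the stretch of the path in which the bonds change, the electronic energy at B3LYP-D3(BJ)/def2-SVP in the gas phase stands at 10.1 kcal/mol above the complex of the two partners; C1-C9 is 2.33 Å long (bond order 0.19), O4-C6 is 2.32 Å long (0.15).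

Where does the transition state lie?

The transition state comes at 39% of the stretch of the path in which the bonds change.

How high is it?

The calculation finds a 12.4 kcal/mol barrier at B3LYP-D3(BJ)/def2-SVP in the gas phase, in electronic energy, above the complex of the two partners. Beside it stands a 16.0 kcal/mol barrier at ωB97M-V/def2-TZVP//B3LYP-D3(BJ)/def2-SVP in the gas phase, in electronic energy, above the complex of the two partners.

Is this transition state early or late?

At the transition state the two forming bonds stand, on average, at 32% of their change in bond order; under 40% counts as early and over 60% as late, so it is early; the per cent of the stretch measures something else, the place on the way. Along the path the bonds change in one stage.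

On the far side of the transition state, what lengths and bond orders do C1-C9 and O4-C6 have, and where does the energy stand?

48% into the stretch of the path in which the bonds change, the electronic energy at B3LYP-D3(BJ)/def2-SVP in the gas phase stands at 10.7 kcal/mol above the complex of the two partners; C1-C9 is 1.96 Å long (bond order 0.56), O4-C6 is 2.09 Å long (0.39).

At 48% of that stretch the path is not yet at its end: the energy there lies 54.4 kcal/mol above the minimum at the product end of the path. The step as computed has a -43.7 kcal/mol reaction energy at B3LYP-D3(BJ)/def2-SVP in the gas phase, in electronic energy, between the minima at the two ends of the path.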